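`CC[C@H:5](C[CH:7]=[O:8])[OH:1]`

Let's begin with what you can read straight off the drawing. The carbon C5 carries an ethyl group, the hydrogen H5 and a hydroxyl group, O1-H1. One methylene group joins C5 to C7, and C7 is an aldehyde carbon, with a hydrogen of its own and a double bond to O8. This molecule therefore holds a secondary alcohol and an aldehyde, with one carbon between the two reacting carbons. Here is the reaction as drawn: `CC[C@H:5](C[CH:7]=[O:8])[OH:1]>>CC[C:5](C[CH2:7][OH:8])=[O:1]`. What do you see on the right-hand side? The carbon skeleton is unchanged, but C5 is now a ketone carbon and C7 belongs to a primary alcohol.

Which bonds must change? Count them with me. Two bonds form, C7-H5 and O8-H1. Two bonds break, C5-H5 and O1-H1. C5-O1 rises to a double bond, and C7-O8 drops to a single bond. H5 travels from carbon to carbon, H1 travels from oxygen to oxygen, and no carbon-carbon bond is touched. At the transition state the reacting atoms C5, O1, H1, O8, C7 and H5 form a ring of six atoms.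

What might you foresee from this alone? The forecaster reasoned that H1 would be the cheaper of the two hydrogens to move. It expected the hydride motion of H5 between C5 and C7 to be the costly part, with poor orbital overlap. The forecaster argued that O1-H1 would lengthen first as O8 took up the proton, and that O1-H1 should change before O8-H1. It reasoned that C5 would then build alkoxide-like character, which would make H5 hydridic and ready to move to C7. The forecaster concluded that the path would run in two stages through a single saddle. The forecaster expected a small overall energy change, and it judged that the transition state should lie in the centre of the path. The forecaster judged an uncatalysed hydride shift of this kind to be expensive and expected a barrier to match.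

Now let's follow the path from the reactant end toward the product end. You need two conventions for that. Unless something else is named, an energy here is an electronic energy at B3LYP-D3(BJ)/def2-SVP in the gas phase, and a barrier is counted from the minimum at the reactant end of the path. Bond orders are Wiberg bond orders in the IAO basis.

Take a point on the climb, and keep your eye on the four bonds to H5 and H1: at 27% of the stretch of the path in which the bonds change the electronic energy at B3LYP-D3(BJ)/def2-SVP in the gas phase is 33.1 kcal/mol above the minimum at the reactant end of the path, with C7-H5 at 1.77 Å (bond order 0.09), O8-H1 at 1.58 Å (0.14), C5-H5 at 1.17 Å (0.79), O1-H1 at 0.99 Å (0.73).

Now move on to the top of the barrier. Where does the transition state lie? The transition state comes at 51% of the stretch of the path in which the bonds change. The blind forecast that the transition state would be central holds: judged by how far the bond changes have come, the transition state is central.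

How high is that saddle? The calculation gives a barrier in electronic energy above the minimum at the reactant end of the path at B3LYP-D3(BJ)/def2-SVP in the gas phase that comes to 52.6 kcal/mol. Right beside it stands a barrier in electronic energy above the minimum at the reactant end of the path at ωB97M-V/def2-TZVP//B3LYP-D3(BJ)/def2-SVP in the gas phase that comes to 55.3 kcal/mol. On the height, the blind forecast of 47.0 kcal/mol for the barrier in electronic energy above the minimum at the reactant end of the path at B3LYP-D3(BJ)/def2-SVP in the gas phase was 5.6 kcal/mol too low.

Do the bonds change together or one after the other? Begin with the two bonds to H5. Along the path C5-H5 and C7-H5 change together. The blind forecast that the path would run in two stages does not hold: the path has a single stage.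

What about the two bonds to H1? O1-H1 reaches half of its change at 59% of the stretch of the path in which the bonds change, and O8-H1 reaches half of its change at 59% of that stretch. O1-H1 and O8-H1 are about equally far along at the transition state. For the sequence of this pair, the blind forecast that O1-H1 would change before O8-H1 along the path stays open: the calculation does not settle it.

Now go on along the path and read the same four bonds again: at 74% of the stretch of the path in which the bonds change the electronic energy at B3LYP-D3(BJ)/def2-SVP in the gas phase is 27.9 kcal/mol above the minimum at the reactant end of the path, with C7-H5 at 1.17 Å (bond order 0.84), O8-H1 at 1.01 Å (0.68), C5-H5 at 1.85 Å (0.06), O1-H1 at 1.46 Å (0.19).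

The point at 74% of that stretch is not the path's end: its energy stands 32.4 kcal/mol above the minimum at the product end of the path. The whole step carries a -4.5 kcal/mol reaction energy in electronic energy between the minima at the two ends of the path at B3LYP-D3(BJ)/def2-SVP in the gas phase.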